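Student: How do I estimate the barrier and the key distances at the saddle point when an amino group hops over and ethylene drops out?

Here is the problem as it is set. Take the reaction `[H]/N=[C:5](/C(=C)C)[CH2:9][CH2:3][NH2:1]>>[CH2:9]=[CH2:3].[H]/N=[C:5](/C(=C)C)[NH2:1]`. Wanted are the barrier above the reactant and the lengths of C5-N1, C9-C5 and C3-N1 at the transition state.

The RGD1 data set gives the saddle point and the energies: electronic energies at B3LYP-D3/TZVP in the gas phase, each side as the set optimised it, each molecule on its own. Ours, on the set's geometries, are the bond orders (Wiberg, IAO basis) and the IAO charges, at B3LYP-D3(BJ)/def2-SVP. The set assigned the saddle point to this reaction with a trained classifier, and it reports no path followed from it at a DFT level.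

Now the solution. Read the structures to begin with. In the reactant the imine carbon C5 carries a two-carbon chain, C9 then C3, and C3 bears the amino nitrogen N1. In the products N1 sits on C5, and C9 and C3 make up ethylene. The bond C5-N1 forms, while C9-C5 breaks and C3-N1 breaks. The reacting atoms form a ring of four atoms at the transition state.

What would one expect from that? The forecaster reasoned that an exchange of two single bonds in so small a ring has no helpful orbital arrangement and should be costly. It thought that the lone pair on N1 could attack C5 and soften the cost somewhat. The forecaster judged the attack of N1 on C5 to be the easy part, so the energy maximum should come with the departure of ethylene. It expected the carbon-nitrogen bond C3-N1 to be the weaker and more polar one and therefore strongly stretched, and it expected C9-C5 to be elongated to a smaller degree.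

For the height, the calculation finds a barrier above the reactant that comes to 76.9 kcal/mol. On that number: the blind forecast of 78.0 kcal/mol for the barrier was 1.1 kcal/mol too high, which counts as a hit. The two sides are set apart by a reaction energy of 11.8 kcal/mol. The way back shows a reverse barrier above the separate products that comes to 65.1 kcal/mol.

Next the geometry. The optimised saddle point has 1.57 Å for C5-N1 and 2.20 Å for C9-C5 and 1.74 Å for C3-N1 at the transition state. The forecast of 1.90 Å for C9-C5 was 0.30 Å too short. As for the carbon-nitrogen bond that breaks, the forecast of 2.10 Å for C3-N1 was 0.36 Å too long. The bond orders speak to the same two bonds: the bond order of C3-N1 at the transition state, 0.64, is larger than that of C9-C5, 0.33.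

Answer: a barrier of 76.9 kcal/mol above the reactant at B3LYP-D3/TZVP; C5-N1 at 1.57 Å and C9-C5 at 2.20 Å and C3-N1 at 1.74 Å at the transition state.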